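Let me read the drawings. `C[N-:1][N+:2]#[C:3]c1ccc(F)cc1` meets `[CH2:9]=[C:7](C#N)C#N` in one member, and `C[N-:1][N+:2]#[C:3]C(F)(F)F` meets the same alkene in the other. In both, N1 carries a methyl group and the formal negative charge. N2 carries the formal positive charge and a triple bond to C3. C3 carries the group that varies. That is the one change: 4-fluorophenyl in one member, trifluoromethyl in the other. It sits directly on a reacting atom. On the alkene, C7 carries two cyano groups and C9 is the methylene end. I draw the new bonds. C3-C7 forms. N1-C9 forms. C7-C9 drops to a single bond, and N2-C3 drops to a double bond. That closes a ring of five atoms.

What should the change do? The forecaster reasoned that N1 would attack as the nucleophile and that the dipole would act as the electron donor toward the alkene. It reasoned that the group on C3 would matter through the donor ability of the dipole. It expected the 4-fluorophenyl group to keep the occupied frontier orbital high and to conjugate with the carbon-nitrogen double bond being formed. It expected the trifluoromethyl group to pull that orbital down and to make N1 a poorer nucleophile. The forecaster concluded that the 4-fluorophenyl member would have the lower barrier, and it guessed a clear gap between the two.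

What follows is electronic energy at ωB97M-V/def2-TZVP on geometries from B3LYP-D3(BJ)/def2-SVP in the gas phase wherever nothing else is named, with each barrier counted from the separated molecules. The blind forecast that the 4-fluorophenyl member would have the lower barrier holds: the barrier in electronic energy above the separated molecules at ωB97M-V/def2-TZVP//B3LYP-D3(BJ)/def2-SVP in the gas phase for the 4-fluorophenyl member, -7.6 kcal/mol, is lower than that for the trifluoromethyl member, 3.4 kcal/mol. On the size of the gap, the blind forecast of 3.0 kcal/mol for the gap by which the 4-fluorophenyl member would lie below the other, both barriers taken in electronic energy above the separated molecules at ωB97M-V/def2-TZVP//B3LYP-D3(BJ)/def2-SVP in the gas phase, came out 8.0 kcal/mol too small. In the calculation, the barrier in electronic energy above the separated molecules at ωB97M-V/def2-TZVP//B3LYP-D3(BJ)/def2-SVP in the gas phase of the 4-fluorophenyl member lies 11.0 kcal/mol below that of the trifluoromethyl member.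

Now I go to the transition states. Bond orders are Wiberg bond orders in the IAO basis and charges are IAO charges, at B3LYP-D3(BJ)/def2-SVP. The transition state is early in both members. The new bonds are my next question. How far have they come? The mean share of their change in bond order that the two forming bonds have made at the transition state of the 4-fluorophenyl member, 15%, is smaller than that at the transition state of the trifluoromethyl member, 24%. I look inside the 4-fluorophenyl member and set N1-C9 beside C3-C7. At the transition state of the 4-fluorophenyl member, N1-C9 is further along than C3-C7. How evenly do the two new bonds change? The synchronicity at the transition state of the trifluoromethyl member, 0.75, is larger than that at the transition state of the 4-fluorophenyl member, 0.36. Where does each member end up? The reaction energy in electronic energy between the separate, relaxed molecules of the two sides at ωB97M-V/def2-TZVP//B3LYP-D3(BJ)/def2-SVP in the gas phase for the 4-fluorophenyl member, -66.1 kcal/mol, is lower than that for the trifluoromethyl member, -64.1 kcal/mol.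

I go back to the transition states and to the atoms themselves. The group stands on C3. I begin there. The charge on C3 at the transition state of the 4-fluorophenyl member, 0.11 e, is more positive than that at the transition state of the trifluoromethyl member, -0.02 e. N1 is the atom that meets C9. The charge on N1 at the transition state of the 4-fluorophenyl member, -0.22 e, is more negative than that at the transition state of the trifluoromethyl member, -0.14 e. C7 is the atom that meets C3. The charge on C7 at the transition state of the 4-fluorophenyl member, -0.16 e, is more negative than that at the transition state of the trifluoromethyl member, -0.11 e. Does the barrier go along with the charge on C7 at the transition state? In this pair the lower barrier in electronic energy above the separated molecules at ωB97M-V/def2-TZVP//B3LYP-D3(BJ)/def2-SVP in the gas phase goes with the more negative charge on C7 at the transition state.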